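In `O=[S:10]1(=O)[CH2:1][CH:8]=[CH:5][C:3](c2cccc(C(F)(F)F)c2)=[CH:7][CH2:4]1` the sulfur S10 carries two oxygen atoms and stands in a seven-membered ring between two methylene carbons, C1 and C4. Each of these methylene carbons has an alkene carbon as its other ring neighbour: C8 beside C1, and C7 beside C4. The two ring double bonds, C8-C5 and C3-C7, are joined through the C5-C3 single bond, and the four alkene carbons form one conjugated stretch of the ring. C8, C5 and C7 each bear one hydrogen. C3 bears a phenyl ring with a trifluoromethyl group in the meta position, and no other substituent stands on the seven-membered ring. The reaction as drawn is `O=[S:10]1(=O)[CH2:1][CH:8]=[CH:5][C:3](c2cccc(C(F)(F)F)c2)=[CH:7][CH2:4]1>>O=[S:10]=O.FC(F)(F)c1cccc(/[C:3](=[CH:5]/[CH:8]=[CH2:1])[CH:7]=[CH2:4])c1`. As drawn, from left to right, this step is a cheletropic loss of sulfur dioxide from a 2,7-dihydrothiepine 1,1-dioxide to a hexa-1,3,5-triene whose middle double bond is cis along the chain. Two bonds break, C1-S10 and C4-S10, and S10 departs with both oxygen atoms as sulfur dioxide, `O=S=O`. C1-C8 rises to a double bond. C7-C4 rises to a double bond. C5-C3 rises to a double bond. C8-C5 drops to a single bond, and C3-C7 drops to a single bond. The seven-membered ring is gone in `[CH2:1]=[CH:8]/[CH:5]=[C:3](\[CH:7]=[CH2:4])c1cccc(C(F)(F)F)c1`: new in it is an open chain of six carbons with three double bonds, where C1 and C4 are methylene ends that each bear two hydrogens, and C3 bears the aryl ring on the middle double bond. One level throughout, B3LYP-D3(BJ)/def2-SVP, geometries and harmonic frequencies included; 298.15 K, an ideal gas at 1 atm; in this class one molecule passes through the saddle point; each barrier is taken from the reactant at its lowest located minimum. A free energy of activation holds more than the electronic barrier: the changes in zero-point energy and thermal enthalpy, and the entropy change times minus the temperature. For this step the calculation gives 20.2 kcal/mol in electronic energy and 15.6 kcal/mol in free energy: its correction is -4.6 kcal/mol. 109 steps counted for the class: a median correction of -4.0 kcal/mol, four in five between -4.7 kcal/mol and -3.1 kcal/mol; this step's correction lies inside that range. A margin of 0.9 kcal/mol around the electronic barrier less 4.0 kcal/mol took in at least four in five of these steps: keep it for a further step. Checked on this step itself: 16.2 kcal/mol from the rule, 15.6 kcal/mol from the calculation, a distance of 0.6 kcal/mol, inside the margin. B3LYP-D3(BJ)/def2-SVP puts this step's electronic barrier too low: on the same geometries ωB97M-V/def2-TZVP gives 37.4 kcal/mol.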